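`C[C:6](C)=[N+:9]=[N-:3].C[C:4](CO)=[CH2:2]>>C[C:6]1(C)[N:9]=[N:3][CH2:2][C@:4]1(C)CO`

`C[C:6](C)=[N+:9]=[N-:3].C[C:4](C)=[CH2:2]>>C[C:6]1(C)[N:9]=[N:3][CH2:2][C:4]1(C)C`

Read from left to right, both reactions drawn here are of one class: each is a 1,3-dipolar cycloaddition of a diazo compound to an alkene.

The hydroxymethyl member carries a hydroxymethyl group on C4 at the position where the methyl member carries a methyl group, and that is the single change between the two drawings. The diazo compound is common to both: a chain of C6, N9 and N3, with two methyl groups on C6, a formal positive charge on N9 and a formal negative charge on N3. The alkene has a double bond between C4 and the methylene end C2. Besides C2, C4 bears a methyl group and the varied group. In both reactions two bonds form, C6-C4 and N3-C2, and none is drawn as breaking. C6-N9 drops to a single bond, and so does C4-C2. The varied group sits directly on C4, an atom of the new bond C6-C4. Each product is a five-membered ring of C6, N9, N3, C2 and C4, with a double bond between the two nitrogens and no formal charges. In the hydroxymethyl member's product, C4 bears a methyl and a hydroxymethyl group and is drawn as a stereocentre; in the methyl member's product, it bears two methyl groups.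

Two barriers that lie 1.0 kcal/mol or less apart count as too close to call; both members' barriers are counted from the separated molecules; the kind of energy and the level stay the same throughout: electronic energy, at B3LYP-D3(BJ)/def2-SVP; both media are asked on one set of geometries, optimised in the gas phase. In the gas phase the barrier is 12.5 kcal/mol for the hydroxymethyl member and 14.4 kcal/mol for the methyl member; the gap is 1.9 kcal/mol, and the lower barrier is the hydroxymethyl member's. The barriers in a conductor-like polarizable continuum model of acetonitrile are 14.1 kcal/mol for the hydroxymethyl member and 15.3 kcal/mol for the methyl member, a gap of 1.2 kcal/mol with the hydroxymethyl member as the lower. The hydroxymethyl member's barrier moves by +1.6 kcal/mol from the gas phase to the conductor-like model of acetonitrile, the methyl member's by +0.9 kcal/mol; the methyl member's barrier less the hydroxymethyl member's makes a gap of +1.9 kcal/mol before the change and of +1.2 kcal/mol after, a move of 0.7 kcal/mol. Over 120 counted pairs, made of 137 reactions of this class, the sizes of the moves have these medians: 0.8 kcal/mol for a barrier, 0.5 kcal/mol for a gap; for eight of ten gaps the move is 1.1 kcal/mol or less; counted over the 100 pairs whose gap is called in the gas phase: the same order in the conductor-like model of acetonitrile in 95, the other order in none, too close to call in 5; this pair is among those counted. As for a further pair of this class, what the gap is in the gas phase serves as the estimate in the conductor-like model of acetonitrile, and 1.1 kcal/mol is what eight of ten keep within; against a gap's 0.5 kcal/mol, a barrier's own median move is 0.8 kcal/mol: more, but not twice as much; how true the continuum model is lies outside these numbers. This pair's own move of the gap, 0.7 kcal/mol, lies within the 1.1 kcal/mol of eight in ten; the hydroxymethyl member has the lower barrier in the gas phase and in the conductor-like model of acetonitrile alike: the order holds.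

How often such an estimate holds was counted on some computed cases of the class; for further cases it may hold less often.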